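`C[N+:4]([C-:3](c1ccccc1F)[CH:5]=[CH2:8])=[CH2:9]>>C[N:4]1[C:3](c2ccccc2F)=[CH:5][CH2:8][CH2:9]1`

`C[N+:4]([C-:3](C1CCC1)[CH:5]=[CH2:8])=[CH2:9]>>C[N:4]1[C:3](C2CCC2)=[CH:5][CH2:8][CH2:9]1`

The two reactions drawn here belong to one class: read from left to right, each is a 1,5-electrocyclisation of a C-vinyl azomethine ylide. Both reactions run along the same open chain, from C9 through N4, C3 and C5 to C8. In each reactant, N4 carries the formal positive charge and a methyl group and is double-bonded to the methylene carbon C9. C3 carries the formal negative charge and bears a vinyl group, in which C5 is double-bonded to the methylene end C8. One bond forms, C9-C8, between the two ends of the chain, and no bond breaks. C3-C5 rises to a double bond, N4-C9 drops to a single bond, and C5-C8 drops to a single bond. The one group that differs stands on C3. In the 2-fluorophenyl member it is a benzene ring with a fluorine atom on the ring carbon next to the point of attachment; in the cyclobutyl member it is a saturated ring of four carbons. C3 is no end of C9-C8; it lies next to C5 and N4, each of which is bonded to one end of that new bond. Each product is a neutral five-membered ring of one nitrogen and four carbons, with the methyl group on the nitrogen, one double bond in the ring, and the group that differs on a carbon of that double bond.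

At 1.0 kcal/mol or less a gap counts as too close to call; either member's barrier starts from the reactant at its lowest located minimum; every barrier below is an electronic energy in the gas phase; one set of geometries, from B3LYP-D3(BJ)/def2-SVP, serves both levels. At B3LYP-D3(BJ)/def2-SVP one finds a barrier of 12.0 kcal/mol for the 2-fluorophenyl member and of 9.6 kcal/mol for the cyclobutyl member; the gap is 2.4 kcal/mol, and the lower barrier is the cyclobutyl member's. At B3LYP-D3(BJ)/def2-TZVP the barrier is 12.2 kcal/mol for the 2-fluorophenyl member and 10.3 kcal/mol for the cyclobutyl member; the gap is 1.9 kcal/mol, and the lower barrier is the cyclobutyl member's. The 2-fluorophenyl member's barrier moves by +0.2 kcal/mol from B3LYP-D3(BJ)/def2-SVP to B3LYP-D3(BJ)/def2-TZVP, the cyclobutyl member's by +0.7 kcal/mol; with its sign, as the cyclobutyl member's barrier less the 2-fluorophenyl member's, the gap reads -2.4 kcal/mol and then -1.9 kcal/mol: a move of 0.5 kcal/mol. Taking the counted pairs of the class together, 123 pairs of 79 reactions, the sizes of the moves have these medians: 0.7 kcal/mol for a barrier, 0.2 kcal/mol for a gap; for eight of ten gaps the move is 0.4 kcal/mol or less; 61 of the pairs have a gap that is called at B3LYP-D3(BJ)/def2-SVP: at B3LYP-D3(BJ)/def2-TZVP the order is kept in 55 of these, turned round in none and too close to call in 6; this pair is one of those counted. For a further pair of this class, the gap at B3LYP-D3(BJ)/def2-TZVP is usually found within 0.4 kcal/mol of the gap at B3LYP-D3(BJ)/def2-SVP; the barriers themselves move at least twice as far: 0.7 kcal/mol in the median against 0.2 kcal/mol; how true either level is lies outside these numbers. Here the gap moves by 0.5 kcal/mol and so lies beyond the 0.4 kcal/mol that eight of ten keep; the pair's order holds: the cyclobutyl member has the lower barrier at B3LYP-D3(BJ)/def2-SVP and at B3LYP-D3(BJ)/def2-TZVP.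

How often such an estimate holds was counted on some computed cases of the class; for further cases it may hold less often.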